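One new bond has to be made in `Fc1c(F)c(F)c([C:11](/[CH:7]=[CH:5]\[CH:1]=[CH2:8])=[CH:10]/[CH:3]=[CH2:6])c(F)c1F>>Fc1c(F)c(F)c([C:11]2=[CH:7]/[CH:5]=[CH:1]\[CH2:8][CH2:6]/[CH:3]=[CH:10]\2)c(F)c1F`, namely C8-C6, and no bond has to be broken. C8 and C6 are the two methylene ends of the open chain, and C11, a carbon inside that chain, carries the pentafluorophenyl group. Along the chain the double and single bonds swap places: C8-C1, C5-C7, C11-C10 and C3-C6 each drop to a single bond, and C1-C5, C7-C11 and C10-C3 each rise to a double bond. The product, `Fc1c(F)c(F)c(C2=C/C=C\CC/C=C\2)c(F)c1F`, holds an eight-membered carbon ring. As drawn, from left to right, this step is an 8 pi electrocyclic ring closure of an octatetraene. The barrier is counted from the lowest conformer of the tetraene; the reactant end of the computed path is a coiled form of the chain that lies above that conformer, so a height counted from that end is smaller and is not the barrier of the reaction.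

Anyone planning to make that ring wants two things from the calculation. How high is the barrier? And how far does that figure shift when the level changes while the structures stay put? The saddle point and the minima on both sides were optimised at B3LYP-D3(BJ)/def2-SVP, the geometry's own level, and every other level here is a single point on those structures. The level is B3LYP-D3(BJ)/def2-SVP in the gas phase, the energies are given in electronic energy and a barrier is counted from the reactant at its lowest located minimum, unless something else is named. The starting level has a barrier of 11.7 kcal/mol above the reactant at its lowest located minimum, in electronic energy at B3LYP-D3(BJ)/def2-SVP in the gas phase. For the step as a whole it has a -14.8 kcal/mol reaction energy between the reactant and the product, each at its lowest located minimum, in electronic energy at B3LYP-D3(BJ)/def2-SVP in the gas phase.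

Now the other levels, one at a time, with an eye on the basis set. PBE0-D3(BJ)/def2-SVP keeps the basis set and swaps the functional. Its single point brings a barrier of 10.9 kcal/mol above the reactant at its lowest located minimum, in electronic energy at PBE0-D3(BJ)/def2-SVP//B3LYP-D3(BJ)/def2-SVP in the gas phase. Going from B3LYP-D3(BJ)/def2-SVP to PBE0-D3(BJ)/def2-SVP//B3LYP-D3(BJ)/def2-SVP, in electronic energy in the gas phase, moves the barrier, counted from the reactant at its lowest located minimum, by 0.8 kcal/mol: the two values count as about the same. For the step as a whole it brings a -20.3 kcal/mol reaction energy between the reactant and the product, each at its lowest located minimum, in electronic energy at PBE0-D3(BJ)/def2-SVP//B3LYP-D3(BJ)/def2-SVP in the gas phase.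

The last two levels share a different basis set, each with a functional of its own. M06-2X/6-311+G(d,p) comes next, and its single point carries a barrier of 15.5 kcal/mol above the reactant at its lowest located minimum, in electronic energy at M06-2X/6-311+G(d,p)//B3LYP-D3(BJ)/def2-SVP in the gas phase. Going from B3LYP-D3(BJ)/def2-SVP to M06-2X/6-311+G(d,p)//B3LYP-D3(BJ)/def2-SVP, in electronic energy in the gas phase, raises the barrier, counted from the reactant at its lowest located minimum, by 3.8 kcal/mol. The step as a whole then shows a -15.3 kcal/mol reaction energy between the reactant and the product, each at its lowest located minimum, in electronic energy at M06-2X/6-311+G(d,p)//B3LYP-D3(BJ)/def2-SVP in the gas phase.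

That leaves ωB97X-D/6-311+G(d,p), whose single point carries a barrier of 15.5 kcal/mol above the reactant at its lowest located minimum, in electronic energy at ωB97X-D/6-311+G(d,p)//B3LYP-D3(BJ)/def2-SVP in the gas phase. Going from B3LYP-D3(BJ)/def2-SVP to ωB97X-D/6-311+G(d,p)//B3LYP-D3(BJ)/def2-SVP, in electronic energy in the gas phase, raises the barrier, counted from the reactant at its lowest located minimum, by 3.8 kcal/mol. For the step as a whole, this last single point shows a -16.6 kcal/mol reaction energy between the reactant and the product, each at its lowest located minimum, in electronic energy at ωB97X-D/6-311+G(d,p)//B3LYP-D3(BJ)/def2-SVP in the gas phase.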